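`C[C:8]([CH:3]=[CH2:5])=[CH2:7].C/[CH:1]=[CH:9]/[N+](=O)[O-]`

Which bonds have to be made and broken between C1, C5, C7 and C9 in `C[C:8]([CH:3]=[CH2:5])=[CH2:7].C/[CH:1]=[CH:9]/[N+](=O)[O-]>>C[C:8]1=[CH:3][CH2:5][C@H:1](C)[C@@H:9]([N+](=O)[O-])[CH2:7]1`? The step drawn here, read from left to right, is a Diels-Alder reaction. The left side holds two molecules. The one with the labels C5, C3, C8 and C7 is a chain of four carbons with two double bonds, C5-C3 and C8-C7, joined through the single bond C3-C8; C5 and C7 are its methylene ends, C3 carries one hydrogen, and C8 carries a methyl group. The other molecule is an alkene with the double bond C1-C9, drawn trans: C1 carries a methyl group and C9 a nitro group, with a formal plus charge on nitrogen and a formal minus charge on one oxygen. On the product side stands one molecule, a six-membered carbon ring running C8, C3, C5, C1, C9, C7. C5-C1 is a new bond, and C7-C9 is a new bond. C5-C3 drops to a single bond, C8-C7 drops to a single bond, and C1-C9 drops to a single bond, while C3-C8 rises to a double bond. C1 and C9 are stereocentres in the product, each with its configuration as drawn. All energies are electronic energies in the gas phase; a reaction energy is the difference between the separate, relaxed molecules of the two sides; only the level of the energy changes: the geometries are those of B3LYP-D3(BJ)/def2-SVP. From B3LYP/def2-SVP to B3LYP-D3(BJ)/def2-SVP this step's reaction energy goes from -40.5 kcal/mol to -48.7 kcal/mol: the reaction energy shifts by -8.2 kcal/mol. Among the 4,069 steps counted for this class, the median shift is -9.3 kcal/mol, with eight of ten between -11.3 kcal/mol and -7.7 kcal/mol; this step is among those counted and lies inside that span. On a further step of the class, the reaction energy at B3LYP-D3(BJ)/def2-SVP is estimated as the one at B3LYP/def2-SVP less 9.3 kcal/mol, give or take 2.0 kcal/mol, as far as that span reaches from the median; the margin is on the shift between the two levels alone, not on how accurate either level is. For this step the rule yields -40.5 kcal/mol less 9.3 kcal/mol, that is -49.8 kcal/mol; at B3LYP-D3(BJ)/def2-SVP the calculation gives -48.7 kcal/mol; the difference, 1.1 kcal/mol, is inside the margin.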